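`C[C:5](=[O:7])[C:3](c1ccco1)=[C:2]=[O:9].FC(F)(F)[CH:8]=[O:10]`

Which groups sit at the reacting atoms? C5 carries a methyl group and O7. C3 carries a furyl ring and stands between C5 and C2. C2 is the ketene carbon, with O9 on it. The aldehyde carbon C8 carries the trifluoromethyl group, a hydrogen and O10. Drawn in full, the reaction is `C[C:5](=[O:7])[C:3](c1ccco1)=[C:2]=[O:9].FC(F)(F)[CH:8]=[O:10]>>C[C:5]1=[C:3](c2ccco2)[C:2](=[O:9])[O:10][C@@H:8](C(F)(F)F)[O:7]1`.

The step drawn here, read from left to right, is a [4+2] cycloaddition of an alpha-oxoketene with a carbonyl compound to a 1,3-dioxin-4-one.

Which bonds change? Two bonds form, O7-C8 and C2-O10. C5-C3 rises to a double bond. O7-C5 drops to a single bond, C3-C2 drops to a single bond and C8-O10 drops to a single bond. The product as drawn holds a six-membered ring.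

What would one expect from these structures? The forecaster argued that C2 would be the most electrophilic atom in the system. The forecaster thought the furyl group would push density toward C2 only weakly. The trifluoromethyl group was thought to lower the donor ability of O10 slightly. The forecaster expected C2-O10 to change before O7-C8 because O7 would need the charge from the first contact to commit. The forecaster reasoned that the very electron-poor aldehyde carbon would keep this lag small. A single transition state should then lead in one smooth descent to the ring, with no intermediate. With so activated an aldehyde, the barrier above the complex should be small. The transition state should sit early, with both forming bonds still long.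

The level is B3LYP-D3(BJ)/def2-SVP in the gas phase and the energies are given in electronic energy, unless something else is named; a barrier is counted from the complex of the two partners. By bond order is meant the Wiberg bond order in the IAO basis, by charge the IAO charge.

The atoms to watch along the path are O7, C8, C2 and O10. In the calculation, at 1% of the stretch of the path in which the bonds change the electronic energy at B3LYP-D3(BJ)/def2-SVP in the gas phase is 5.4 kcal/mol above the complex of the two partners, with O7-C8 at 2.29 Å (bond order 0.10), C2-O10 at 2.53 Å (0.04).

Where does the transition state lie? The transition state lies at 33% of the stretch of the path in which the bonds change.

How high is it? The calculation gives a barrier in electronic energy above the complex of the two partners at B3LYP-D3(BJ)/def2-SVP in the gas phase that comes to 7.3 kcal/mol. Beside it stands a barrier in electronic energy above the complex of the two partners at ωB97M-V/def2-TZVP//B3LYP-D3(BJ)/def2-SVP in the gas phase that comes to 10.0 kcal/mol. The blind forecast of 9.0 kcal/mol for the barrier in electronic energy above the complex of the two partners at B3LYP-D3(BJ)/def2-SVP in the gas phase lies 1.7 kcal/mol over the calculated value and counts as a hit. As for the position of the transition state, the blind forecast that the transition state would be early holds: judged by how far the bond changes have come, the transition state is early.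

And the shape of the path? The forecast that the path would run in one stage holds: the path runs in one stage.

On the sequence of the two new bonds, the forecast that C2-O10 would change before O7-C8 along the path has the numbers leaning against it: they put O7-C8 ahead, though not by enough on every measure for a firm call.

Then, for O7-C8 and C2-O10, at 51% of the stretch of the path in which the bonds change the electronic energy at B3LYP-D3(BJ)/def2-SVP in the gas phase is 4.2 kcal/mol above the complex of the two partners, with O7-C8 at 1.80 Å (bond order 0.50), C2-O10 at 1.88 Å (0.40). The point at 51% of that stretch is not the path's end: its energy stands 34.5 kcal/mol above the minimum at the product end of the path. The step closes with a reaction energy in electronic energy between the minima at the two ends of the path at B3LYP-D3(BJ)/def2-SVP in the gas phase that comes to -30.3 kcal/mol.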